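Question: for the shift of a methyl group from oxygen to the neighbouring nitrogen in `C=CNOC`, how high is the barrier, how long are the two changing bonds at the saddle point, and what does the transition state look like?

The forecaster could see the drawn structures, the list of bonds that change, the level and the medium. It could see no number from the calculation. The labelled reaction is `C=C[NH:6][O:1][CH3:8]>>C=C[N@@H+:6]([O-:1])[CH3:8]`. In the reactant the methyl carbon C8 is bonded to O1, and O1 is bonded to N6, which also bears a hydrogen and a vinyl group. In the product C8 is bonded to N6, which now has a formal positive charge, and O1 has a formal negative charge. Between the two pictures C8-N6 forms and C8-O1 breaks. The three reacting atoms make a ring of three at the transition state.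

The forecaster reasoned that a charge-separated product without any solvent should lie above the neutral reactant. From this it inferred a transition state that would be late. The forecaster pictured C8 bridging the nitrogen-oxygen bond, held partly by both atoms. It reasoned that the small ring would keep both partial bonds stretched, with the new bond expected to be the shorter of the two. The forecaster judged methyl a poor migrating group, since the carbon would have no lone pair or pi system to help. The forecaster thought the vinyl group could give the three-membered ring no direct help. The barrier was therefore expected to be very high.

Now the geometry. At the saddle point the calculation gives C8-N6 at 1.84 Å and C8-O1 at 1.90 Å at the transition state. For what the bonding numbers mean, the bond orders are of Wiberg's kind, in the IAO basis and the charges are IAO charges, at B3LYP-D3(BJ)/def2-SVP on the data set's geometries. The calculation gives a C8-N6 bond order of 0.46 at the transition state and a C8-O1 bond order of 0.42. On how far each bond has come: C8-N6 has made 48% of its change in bond order, and C8-O1 has made 61% of its change in bond order. For the pair, the two forming and breaking bonds have made 55% of their change in bond order on average. The charges on the ring atoms come out as -0.06 e on N6, -0.15 e on C8 and -0.55 e on O1.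

Next the energies, and for these the level is B3LYP-D3/TZVP in the gas phase and the energies are given in electronic energy, unless something else is named; a barrier is counted from the reactant as the data set optimised it on its own. The energies are the RGD1 data set's own, at B3LYP-D3/TZVP; the set assigned the saddle point to this reaction with a trained classifier and reports no path followed from it at a DFT level; bond orders and charges are ours, at B3LYP-D3(BJ)/def2-SVP on the data set's geometries. For the forward direction the calculation gives a barrier of 75.4 kcal/mol in electronic energy at B3LYP-D3/TZVP in the gas phase (above the reactant as the data set optimised it on its own). Between the two sides it gives a reaction energy of 18.3 kcal/mol in electronic energy at B3LYP-D3/TZVP in the gas phase (between the molecules of the two sides, each as the data set optimised it on its own). For the way back it gives a reverse barrier of 57.1 kcal/mol in electronic energy at B3LYP-D3/TZVP in the gas phase (above the product as the data set optimised it on its own).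

The verdicts come item by item. On the forming bond, the blind forecast of 1.98 Å for C8-N6 at the transition state came out 0.14 Å too long, which counts as a hit. On the breaking bond, the forecast of 2.03 Å for C8-O1 came out 0.13 Å too long, which counts as a hit. On the position of the saddle point, the blind forecast that the transition state would be late does not hold: the saddle point is central. On the height, the blind forecast of 58.0 kcal/mol for the barrier in electronic energy at B3LYP-D3/TZVP in the gas phase (above the reactant as the data set optimised it on its own) came out 17.4 kcal/mol too low.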